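Bonds to make and break, by label, in `CCC/C(C)=[C:8]1/[CH2:5][C:3](=O)[O:6]1>>CCCC(C)=[C:8]=[O:6].O=[C:3]=[CH2:5]`: C5-C8, C3-O6, C5-C3 and O6-C8. The step drawn here, read from left to right, is a [2+2] cycloreversion of a 4-alkylidene beta-lactone to two ketenes.

Note to self, start with the left side. The reactant `CCC/C(C)=[C:8]1/[CH2:5][C:3](=O)[O:6]1` is a four-membered ring. O6 is joined to C3 and C8, and C5 is a methylene carbon bridging C3 and C8. C3 carries a carbonyl oxygen, and with O6 it forms the ester group of the ring. C8 carries an exocyclic double bond out to a carbon bearing a methyl group and a propyl group.

Now the changes. C5-C8 and C3-O6 are single bonds on opposite sides of the ring, and both break, leaving two separate molecules. C5-C3 rises to a double bond, and O6-C8 rises to a double bond. No pair of atoms is newly joined: both double bonds stand between atoms already bonded in the ring.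

Right side, two ketenes. One is `[CH2:5]=[C:3]=O`, with a methylene end at C5 and C3 double-bonded to C5 and to its oxygen. The other is `CCCC(C)=[C:8]=[O:6]`, where C8 stands between O6 and the carbon bearing the methyl and propyl groups, double-bonded to each.

The energies are electronic, in the gas phase; by reaction energy is meant the difference between the separate, relaxed molecules of the two sides; only the level of the energy changes: the geometries are those of B3LYP-D3(BJ)/def2-SVP. The reaction energy of this step is 29.9 kcal/mol at M06-2X/def2-TZVP, 31.3 kcal/mol at ωB97M-V/def2-TZVP: the reaction energy shifts by +1.4 kcal/mol. Within the class, over 54 counted steps, the same change of level shifts the reaction energy by +1.3 kcal/mol in the median, by +0.9 kcal/mol to +2.4 kcal/mol in eight of ten; this step is among those counted and lies inside that span. For a further step in this class, add 1.3 kcal/mol to its reaction energy at M06-2X/def2-TZVP to estimate the one at ωB97M-V/def2-TZVP, usually to within 1.1 kcal/mol, as far as that span reaches from the median; such a margin covers the move from one level to the other and says nothing of the error left at the second. On this step: 29.9 kcal/mol plus 1.3 kcal/mol gives 31.2 kcal/mol, where ωB97M-V/def2-TZVP gives 31.3 kcal/mol; 0.1 kcal/mol apart, inside the margin.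

How often such an estimate holds was counted on some computed cases of the class; for further cases it may hold less often.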